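Question: how high is the barrier of the step `C[S:6]Cc1ccccc1F.CO[CH2:8][Br:7]>>CO[CH2:8][S@@+:6](C)Cc1ccccc1F.[Br-:7]`, and what value does it take in each kind of energy that can be quoted for the same saddle point?

S6-C8 forms and C8-Br7 breaks; these are the two bonds that change. S6 enters as a neutral sulfur bearing a methyl group and a benzyl group whose ring carries fluorine, and C8 enters bearing a methoxy group and Br7. Two neutral molecules go in; a cation and an anion come out. As drawn, from left to right, this step is a bimolecular alkylation of a sulfide by an alkyl halide to a sulfonium salt.

What stays open is a set of questions. How high does the saddle point stand over the separated molecules in bare electronic energy? What do zero-point energy and enthalpy do to that number? Where do the free energies land, for each treatment of the low modes and each standard state?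

The answer starts from a convention: the level is ωB97M-V/def2-TZVP//B3LYP-D3(BJ)/ma-def2-SVP (with p functions on hydrogen) in a conductor-like polarizable continuum model of acetonitrile and the energies are given in electronic energy, unless something else is named; a barrier is counted from the separated molecules; the geometries were optimised in that medium too. In bare electronic energy, the calculation places this step at a barrier in electronic energy above the separated molecules at ωB97M-V/def2-TZVP//B3LYP-D3(BJ)/ma-def2-SVP (with p functions on hydrogen) in a conductor-like polarizable continuum model of acetonitrile that comes to 7.6 kcal/mol.

Zero-point energy is the next term, and with it the step carries a barrier in electronic energy with zero-point energy above the separated molecules at ωB97M-V/def2-TZVP//B3LYP-D3(BJ)/ma-def2-SVP (with p functions on hydrogen) in a conductor-like polarizable continuum model of acetonitrile that comes to 8.0 kcal/mol. Going from electronic energy to electronic energy with zero-point energy at B3LYP-D3(BJ)/ma-def2-SVP (with p functions on hydrogen) in a conductor-like polarizable continuum model of acetonitrile moves the barrier, counted from the separated molecules, by 0.4 kcal/mol, which counts as about the same.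

Enthalpy comes next, and the step carries a barrier in enthalpy above the separated molecules at ωB97M-V/def2-TZVP//B3LYP-D3(BJ)/ma-def2-SVP (with p functions on hydrogen) in a conductor-like polarizable continuum model of acetonitrile that comes to 8.4 kcal/mol. Going from electronic energy to enthalpy at B3LYP-D3(BJ)/ma-def2-SVP (with p functions on hydrogen) in a conductor-like polarizable continuum model of acetonitrile moves the barrier, counted from the separated molecules, by 0.8 kcal/mol, which counts as about the same.

The harmonic free energy gives a barrier in free energy (harmonic, 1 atm) above the separated molecules at ωB97M-V/def2-TZVP//B3LYP-D3(BJ)/ma-def2-SVP (with p functions on hydrogen) in a conductor-like polarizable continuum model of acetonitrile that comes to 18.4 kcal/mol. Going from electronic energy to free energy (harmonic, 1 atm) at B3LYP-D3(BJ)/ma-def2-SVP (with p functions on hydrogen) in a conductor-like polarizable continuum model of acetonitrile raises the barrier, counted from the separated molecules, by 10.8 kcal/mol.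

Treating the low modes after Grimme gives a barrier in free energy (low modes after Grimme, 1 atm) above the separated molecules at ωB97M-V/def2-TZVP//B3LYP-D3(BJ)/ma-def2-SVP (with p functions on hydrogen) in a conductor-like polarizable continuum model of acetonitrile that comes to 20.4 kcal/mol. Going from electronic energy to free energy (low modes after Grimme, 1 atm) at B3LYP-D3(BJ)/ma-def2-SVP (with p functions on hydrogen) in a conductor-like polarizable continuum model of acetonitrile raises the barrier, counted from the separated molecules, by 12.8 kcal/mol.

The standard state of a free energy for dissolved species is the reference pressure or concentration at which each species is assigned its free energy.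

Changing that reference, the harmonic treatment gives a barrier in free energy (harmonic, 1 M) above the separated molecules at ωB97M-V/def2-TZVP//B3LYP-D3(BJ)/ma-def2-SVP (with p functions on hydrogen) in a conductor-like polarizable continuum model of acetonitrile that comes to 16.5 kcal/mol. Going from electronic energy to free energy (harmonic, 1 M) at B3LYP-D3(BJ)/ma-def2-SVP (with p functions on hydrogen) in a conductor-like polarizable continuum model of acetonitrile raises the barrier, counted from the separated molecules, by 8.9 kcal/mol.

The treatment after Grimme, with the same reference, gives a barrier in free energy (low modes after Grimme, 1 M) above the separated molecules at ωB97M-V/def2-TZVP//B3LYP-D3(BJ)/ma-def2-SVP (with p functions on hydrogen) in a conductor-like polarizable continuum model of acetonitrile that comes to 18.5 kcal/mol. Going from electronic energy to free energy (low modes after Grimme, 1 M) at B3LYP-D3(BJ)/ma-def2-SVP (with p functions on hydrogen) in a conductor-like polarizable continuum model of acetonitrile raises the barrier, counted from the separated molecules, by 10.9 kcal/mol.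

The path leads on to the sulfonium salt and the bromide anion.

The step has a reaction energy of -3.8 kcal/mol in electronic energy between the minima at the two ends of the path at B3LYP-D3(BJ)/ma-def2-SVP (with p functions on hydrogen) in a conductor-like polarizable continuum model of acetonitrile.

The step shows a reaction energy of -3.8 kcal/mol in electronic energy between the minima at the two ends of the path at ωB97M-V/def2-TZVP//B3LYP-D3(BJ)/ma-def2-SVP (with p functions on hydrogen) in a conductor-like polarizable continuum model of acetonitrile.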